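`CNC(=O)[C@@H:9]([CH:1]=[CH2:5])[O:8][C:4](N(C)C)=[CH2:3]`

Start with a ring of six atoms, C3, C4, O8, C9, C1 and C5: these are the reacting atoms at the saddle point, and they lie in a boat. Where do they come from? Here is the step as drawn: `CNC(=O)[C@@H:9]([CH:1]=[CH2:5])[O:8][C:4](N(C)C)=[CH2:3]>>CNC(=O)/[CH:9]=[CH:1]\[CH2:5][CH2:3][C:4](N(C)C)=[O:8]`. The step drawn here, read from left to right, is a Claisen-type [3,3]-sigmatropic rearrangement of an allyl vinyl or allyl aryl ether, sulfide or amine.

Read the left side with me. What do you find on C9? It carries O8, the methylamide group and C1, and C1 is double-bonded to the methylene end C5. What hangs on O8? C4, which bears the dimethylamino group and a double bond to the second methylene end, C3. So in the reactant your six atoms are an open chain, C3, C4, O8, C9, C1, C5, with a double bond at each end. Now read the right side. C3 and C5 are joined, O8 and C9 have parted, and C4 is the carbonyl carbon of a dimethylamide group. Which bonds must change, then? C3-C5 forms and O8-C9 breaks. C4-O8 rises to a double bond and C3-C4 drops to a single bond. At the other end of the chain, C9-C1 rises to a double bond and C1-C5 drops to a single bond.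

Three questions are open now. How high is the barrier of this step? How far does that number differ from one level of theory to another? And how much energy lies between the two ends of the step? The level is B3LYP-D3(BJ)/def2-SVP in the gas phase, the energies are given in electronic energy and a barrier is counted from the reactant at its lowest located minimum, unless something else is named. The saddle point and the minima on both sides were optimised at this level, and each other level below is a single point on those geometries.

What does each change of level do to the barrier? Take the three single points in turn. For the first, in electronic energy in the gas phase, the change from B3LYP-D3(BJ)/def2-SVP to B3LYP/6-31G(d)//B3LYP-D3(BJ)/def2-SVP raises the barrier, counted from the reactant at its lowest located minimum, by 1.8 kcal/mol. For the second, in electronic energy in the gas phase, the change from B3LYP-D3(BJ)/def2-SVP to M06-2X/def2-TZVP//B3LYP-D3(BJ)/def2-SVP raises the barrier, counted from the reactant at its lowest located minimum, by 8.2 kcal/mol. For the third, in electronic energy in the gas phase, the change from B3LYP-D3(BJ)/def2-SVP to ωB97X-D/6-311+G(d,p)//B3LYP-D3(BJ)/def2-SVP raises the barrier, counted from the reactant at its lowest located minimum, by 5.5 kcal/mol.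

Now you can have the barriers themselves, in the same order, with the geometry's own level at the head. With the saddle point and the minima on both sides kept as optimised at B3LYP-D3(BJ)/def2-SVP, the barrier in electronic energy above the reactant at its lowest located minimum in the gas phase comes to 20.8 kcal/mol at B3LYP-D3(BJ)/def2-SVP, 22.6 kcal/mol at B3LYP/6-31G(d), 29.0 kcal/mol at M06-2X/def2-TZVP and 26.3 kcal/mol at ωB97X-D/6-311+G(d,p).

And the two ends of the step? Here you have a reaction energy that comes to -38.3 kcal/mol in electronic energy between the reactant and the product, each at its lowest located minimum at B3LYP-D3(BJ)/def2-SVP in the gas phase. Beside it stands a reaction energy that comes to -39.6 kcal/mol in electronic energy between the reactant and the product, each at its lowest located minimum at B3LYP/6-31G(d)//B3LYP-D3(BJ)/def2-SVP in the gas phase. Next comes a reaction energy that comes to -34.7 kcal/mol in electronic energy between the reactant and the product, each at its lowest located minimum at M06-2X/def2-TZVP//B3LYP-D3(BJ)/def2-SVP in the gas phase. The list closes with a reaction energy that comes to -39.7 kcal/mol in electronic energy between the reactant and the product, each at its lowest located minimum at ωB97X-D/6-311+G(d,p)//B3LYP-D3(BJ)/def2-SVP in the gas phase.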